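How high is the barrier when an amide turns about its carbon-nitrogen bond with an aromatic ring on the nitrogen, and how far apart do the answers for a pair of such amides lie? The drawings come first: molecule A is `C1CCN(CC1)C[CH2:6][C:7](=[O:4])[NH:5][c:2]1c[nH]c(/C=C2/c3cc(ccc3NC2=O)F)[c:1]1C`, and molecule B is `[NH:11]([c:10]1ncccn1)[C:13](=[O:12])[C@@H:9](CC1CCCC1)c1cc(Cl)c(cc1)S(C)(=O)=O`. Each shows a rotation about the bond from carbon to nitrogen in an N-aryl amide. At the moving part the drawings share a pattern. In molecule A the axis C7-N5 joins a carbonyl carbon, which bears O4 and the methylene carbon C6, to a nitrogen bearing H5 and the ring carbon C2. In molecule B the axis C13-N11 joins a carbonyl carbon, which bears O12 and the branched carbon C9, to a nitrogen bearing H11 and the ring carbon C10. A neural network potential named OrbMol v2 gave both energies and geometries. The neighbours of the axis differ on both sides. C2 belongs to a pyrrole ring and stands beside a carbon carrying a methyl group, whereas C10 lies between the ring nitrogens of a pyrimidine. C6 begins a chain of methylene carbons ending at a piperidine nitrogen, whereas C9 carries a benzene ring with chlorine and methylsulfonyl groups, along with a cyclopentylmethyl group. The pyrrole ring of molecule A also carries, through a carbon-carbon double bond, a fluorinated oxindole.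

Molecule A is taken first. The side of O4 of molecule A is held by C2 in the starting form and by H5 in the final form. The torsion angle O4-C7-N5-H5 of molecule A is about 180° in the starting form, 66° at the top of the barrier and about 0° in the final form. The dihedral angle O4-C7-N5-C2 of molecule A moves from about 0° through -58° at the top of the barrier to about 175°. At the top of the barrier both groups on N5 of molecule A lean toward O4, one on each face of the carbonyl plane. The bonds and angles around the axis read as follows. In the starting form C7-N5 of molecule A is 1.36 Å, at the top of the barrier 1.45 Å, in the final form 1.37 Å. C7-O4 of molecule A goes from 1.22 Å in the starting form to 1.20 Å at the top of the barrier and to 1.22 Å in the final form. At the top of the barrier C7-C6 of molecule A comes to 1.50 Å; it is 1.51 Å in the starting form and 1.51 Å in the final form. The sum of the three bond angles at N5 of molecule A is 360° in the starting form, about 335° at the top of the barrier and 360° in the final form. The group joined through C2-N5 of molecule A turns as well. At the top of the barrier the twist about C2-N5 (zero when flat) of molecule A comes to about 50°; it is about 0° in the starting form and about 70° in the final form. The energies of this path come next. The zero is the starting minimum, in gas-phase electronic energy. The turn costs a barrier of 17.0 kcal/mol for molecule A. A single starting conformer stands behind each barrier. Opposite this stands 15.7 kcal/mol for the reverse step of molecule A. Counted from the start, the final form of molecule A is 1.3 kcal/mol higher. OrbMol v2 approximates ωB97M-V/def2-TZVPD.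

Molecule B is read in the same order. The side of O12 of molecule B is held by C10 in the starting form and by H11 in the final form. In the starting form C13-N11 of molecule B is 1.38 Å, at the top of the barrier 1.45 Å, in the final form 1.41 Å. The group joined through C9-C13 of molecule B turns as well. The turn crosses a saddle point 8.0 kcal/mol above the start for molecule B. A single way over the top was found per molecule, and more may exist. The end of molecule B lies 5.8 kcal/mol above the start. Molecule A has the higher barrier, 9.0 kcal/mol above that of molecule B. This comparison sets the pyrrole ring and methylene carbon of the first drawing against the pyrimidine ring and branched carbon of the second. These molecules differ in more than the groups next to the axis.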